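The bonds to cut in `COC(=O)[C:4]1=[C:5](C)[CH2:7][O:6][C:1](=O)[CH2:8]1>>COC(=O)[C:4]([C:5](C)=[CH2:7])=[CH2:8].O=[C:1]=[O:6]` are C8-C1 and C7-O6, and those two breaks take the ring apart. The starting material is a six-membered cyclic ester, with one oxygen in the ring and one carbon-carbon double bond in the ring. C1 is the carbonyl carbon, joined to the ring oxygen O6. The double bond runs between C4 and C5. C4 bears a methyl ester group and C5 bears a methyl group. Two methylene carbons complete the ring: C8 stands between C1 and C4, and C7 stands between C5 and O6. On the carbon side, C8-C4 and C5-C7 each rise to a double bond, and C4-C5 drops to a single bond. C8 and C7 are now the methylene ends of an open-chain diene, with C4 and C5 as its inner carbons. On the other side, O6-C1 rises to a double bond, and C1 departs with its two oxygens as a molecule of carbon dioxide.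

As drawn, this reaction is a retro-hetero-Diels-Alder loss of carbon dioxide from a 3,6-dihydro-2-pyranone to a diene; a card (a summary in numbers, counted over reactions of one class) of that class is counted over 45 such reactions that we have computed ourselves; without exception they start from a 3,6-dihydro-2-pyranone with groups at positions 4 and 5, neither of them an aryl or hetaryl group; in all they have 9 to 12 non-hydrogen atoms. Energies are electronic energies at ωB97M-V/def2-TZVP//B3LYP-D3(BJ)/def2-SVP in the gas phase; a barrier counts from the minimum at the reactant end of the path. Eight of ten barriers of the card lie between 36.4 kcal/mol and 50.5 kcal/mol; the median is 45.3 kcal/mol. How far the median of the others carries as an estimate, the members show: left out in turn and given it, they are missed by 3.3 kcal/mol on the mean; for 58% of them it lies within two kcal/mol. Left out in its turn, this reaction is given 45.3 kcal/mol. Computed, this reaction's barrier comes to 50.7 kcal/mol. Held against the range that eight in ten of the card's barriers fill, this barrier lies over its upper end. The estimate came out 5.4 kcal/mol too low, a miss larger than the card's mean error of 3.3 kcal/mol. At the saddle point, C8-C1 measures 1.69 Å to 1.80 Å in eight of ten of the card's reactions, 1.75 Å by the card's estimate and 1.77 Å in the calculation; C7-O6 measures 2.14 Å to 2.22 Å in eight of ten of the card's reactions, 2.18 Å by the card's estimate and 2.20 Å in the calculation.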